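Methyl groups, a carbonyl group and a pyridine ring sit on or next to the reacting atoms of the structures as drawn: `C/[N:8]=[C:5](\C)[O:7][C:6](=O)c1ccncc1>>C[N:8]([C:5](C)=[O:7])[C:6](=O)c1ccncc1`. As drawn, from left to right, this step is a Mumm rearrangement.

In the reactant, C5 bears a methyl group, a double bond to N8 and a single bond to O7. N8 carries a methyl group of its own, and the drawing places that methyl on the same side of the C5-N8 double bond as the methyl on C5. O7 links C5 to C6, the carbon of a carbonyl group whose other substituent is the pyridine ring. That ring has six atoms, one of them nitrogen, and this nitrogen stands opposite the ring carbon that carries the carbonyl group. Neither structure carries a formal charge, and the bonds of the ring stand unchanged in the drawing.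

The unit around C6, with its carbonyl oxygen and its ring, changes partner: O7-C6 breaks and N8-C6 forms, one bond lost and one new bond, both at C6. Between O7 and N8 stands C5, joined to each of them in both structures. C5-O7 rises to a double bond, and C5-N8 drops to a single bond. In the product, N8 bears three carbon substituents: its methyl group, C5 and C6. C5 holds its methyl group and O7 as a carbonyl oxygen, and C6 holds N8 in the place of O7.

Barriers from the reactant at its lowest located minimum, in electronic energy, in the gas phase, on geometries optimised at B3LYP-D3(BJ)/def2-SVP. Between B3LYP-D3(BJ)/def2-SVP and ωB97M-V/def2-TZVP this step's barrier moves by +0.8 kcal/mol: from 20.2 kcal/mol to 21.0 kcal/mol. The 51 steps of its class computed alike show +1.9 kcal/mol in the median for that change, eight of ten between +0.8 kcal/mol and +2.8 kcal/mol: this step lies at the lower edge of that span. For a next step of this class computed alike: add the class's median to the barrier at B3LYP-D3(BJ)/def2-SVP and allow for 1.1 kcal/mol: in eight of ten or more of these steps the sum lay that near the barrier at ωB97M-V/def2-TZVP. For this step the sum is 22.1 kcal/mol and the barrier at ωB97M-V/def2-TZVP 21.0 kcal/mol: 1.1 kcal/mol apart, within the allowance; with nothing added the two barriers lie 0.8 kcal/mol apart; this step is itself among the 51 steps counted.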